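Read across `COc1ccc([C:5]#[N+:6][CH-:4][C:1](C2CC2)=[O:3])cc1>>COc1ccc(-[c:5]2[n:6][cH:4][c:1](C3CC3)[o:3]2)cc1`, one bond has to be made, C5-O3, and none is drawn as breaking. As drawn, from left to right, this step is a ring closure of a C-acyl nitrile ylide to an oxazole. In the same step C1-O3 drops to a single bond, C4-C1 rises to a double bond, and C5-N6 goes from triple to double as drawn. C5 carries the methoxyphenyl ring, C1 carries the cyclopropyl ring and O3, and C4 carries one hydrogen. In the reactant the chain C5, N6, C4, C1, O3 is open, and its two ends have to meet. The product holds a five-membered ring.

How close have those ends come at the transition state? How far has the new bond come, and where do the three other bonds stand? Does charge pass between O3 and C5 on the way there? How high is the climb, and where does the step end?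

The calculation locates a saddle point with a single imaginary frequency of 111i cm-1. The two ends of the chain show a C5-O3 distance of 2.51 Å at the transition state, set against a C5-O3 distance of 1.37 Å at the product end of the path. Charges are IAO charges and bond orders are Wiberg bond orders in the IAO basis, at B3LYP-D3(BJ)/def2-SVP. The new bond stands at a bond order of 0.16 for C5-O3 at the transition state, and C5-O3 has covered 10% of the way to its product bond order. The remaining bonds show a bond order of 1.24 for C4-C1, a bond order of 2.22 for C5-N6 and a bond order of 1.57 for C1-O3. This is an early transition state.

On the question of charge, C5 carries 0.17 e on C5 at the reactant end of the path and 0.21 e on C5 at the transition state. O3 carries -0.53 e on O3 at the reactant end of the path and -0.52 e on O3 at the transition state.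

That leaves the energy of the step. Unless something else is named, barriers are counted from the minimum at the reactant end of the path and given in electronic energy, in the gas phase, at ωB97M-V/def2-TZVP//B3LYP-D3(BJ)/def2-SVP. The calculation puts the climb at a barrier that comes to 0.6 kcal/mol above the minimum at the reactant end of the path, in electronic energy at ωB97M-V/def2-TZVP//B3LYP-D3(BJ)/def2-SVP in the gas phase. For the end of the step, it has a reaction energy that comes to -46.6 kcal/mol between the minima at the two ends of the path, in electronic energy at ωB97M-V/def2-TZVP//B3LYP-D3(BJ)/def2-SVP in the gas phase.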